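`C/[N+:4]([O-:3])=[CH:8]/C1CC1.N#C[C:5]#[C:9]C#N`

Two bonds have to be made in this cycloaddition, C8-C5 and O3-C9. None is broken outright. The partners are `C/[N+:4]([O-:3])=[CH:8]/C1CC1`, in which C8 carries a cyclopropyl group and a hydrogen, N4 a methyl group and a formal positive charge, and O3 a formal negative charge, and `N#C[C:5]#[C:9]C#N`, whose central carbons C5 and C9 each bear a cyano group. In the product `C[N:4]1[O:3][C:9](C#N)=[C:5](C#N)[C@H:8]1C1CC1` the atoms O3, N4, C8, C5 and C9 make up a five-membered ring. As drawn, C8-N4 drops to a single bond and C5-C9 drops to a double bond. The formal charges on N4 and O3 are gone in the product, and C8 has become a stereocentre that keeps its cyclopropyl group. At the transition state the reacting atoms form a ring of five atoms.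

The drawn structures leave several matters open. Where along the path does the transition state lie? How far has each of the two new bonds come at a given point? Do the bond changes run in one stage or in several? How high is the barrier? The discussion below takes up these questions as the path from the reactant end to the product end reaches them, and it claims only what the computed path shows.

Two conventions are needed for everything below. On energies, the level is B3LYP-D3(BJ)/def2-SVP in the gas phase and the energies are given in electronic energy, unless something else is named; a barrier is counted from the complex of the two partners. On the electronic descriptors, charges are IAO charges and bond orders are Wiberg bond orders in the IAO basis.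

Near the reactant end, the quantities to inspect are the two contacts between the partners, from C8 to C5 and from O3 to C9. In the calculation, at 1% of the stretch of the path in which the bonds change the electronic energy at B3LYP-D3(BJ)/def2-SVP in the gas phase is 3.7 kcal/mol above the complex of the two partners, with C8-C5 at 2.81 Å (bond order 0.05), O3-C9 at 2.37 Å (0.11).

The next matter is the location of the saddle point on this stretch. On the computed path, the transition state comes at 45% of the stretch of the path in which the bonds change. In terms of bond progress, judged by how far the bond changes have come, the transition state is early. The energy profile has there a barrier of 10.1 kcal/mol in electronic energy above the complex of the two partners at B3LYP-D3(BJ)/def2-SVP in the gas phase. A single-point evaluation on the same geometries yields a barrier of 10.1 kcal/mol in electronic energy above the complex of the two partners at ωB97M-V/def2-TZVP//B3LYP-D3(BJ)/def2-SVP in the gas phase.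

How far along does each new bond pass the midpoint of its change? For the carbon-carbon contact, C8-C5 reaches half of its change at 62% of the stretch of the path in which the bonds change. For the oxygen-carbon contact, O3-C9 reaches half of its change at 56% of that stretch. As to the shape of the process, along the path the bonds change in one stage.

Beyond both midpoints, the same two distances and their bond orders are worth reading again on the product side of the saddle point. There, at 73% of the stretch of the path in which the bonds change the electronic energy at B3LYP-D3(BJ)/def2-SVP in the gas phase is 2.6 kcal/mol below the complex of the two partners, with C8-C5 at 1.94 Å (bond order 0.64), O3-C9 at 1.60 Å (0.81).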